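Which bonds change in the step `CC[O:3][C:6]1(COC(C)=O)[N:2]=[N:4]1>>CC[O:3][C:6]COC(C)=O.[N:2]#[N:4]`, and what barrier does the calculation give for it? In the reactant `CC[O:3][C:6]1(COC(C)=O)[N:2]=[N:4]1`, C6 is a ring carbon with four single bonds: to N2, to N4, to O3 of an ethoxy group, and to a methylene carbon that carries the acetate ester through its alkoxy oxygen. The ring has three atoms, C6, N2 and N4; N2 and N4 are joined by a double bond and bear no further group, and no atom carries a formal charge. As drawn, from left to right, this step is a loss of dinitrogen from a diazirine to a carbene. The two bonds C6-N2 and C6-N4 break, and the ring is lost. One reactant molecule gives two product molecules. N2 and N4 leave as `N#N`, with a triple bond between them. What is new in the other product, `CC[O:3][C:6]COC(C)=O`, is the carbene centre C6, which now bears two bonds, one to O3 and one to the methylene carbon. Gas phase, electronic energies, barriers from the reactant at its lowest located minimum; the geometries come from B3LYP-D3(BJ)/def2-SVP. Between B3LYP-D3(BJ)/def2-SVP and B3LYP-D3(BJ)/def2-TZVP this step's barrier moves by -3.4 kcal/mol: from 25.9 kcal/mol to 22.5 kcal/mol. In its class 106 steps are computed alike, median move -4.2 kcal/mol; between -5.3 kcal/mol and -3.4 kcal/mol fall eight of ten moves: this step lies at the upper edge of that span. For a next step computed alike expect the barrier at B3LYP-D3(BJ)/def2-TZVP within 1.1 kcal/mol of its barrier at B3LYP-D3(BJ)/def2-SVP plus the class's median: eight of ten or more of the counted steps lay inside. By themselves this step's two barriers differ by 3.4 kcal/mol; after the median is added the sum, 21.7 kcal/mol, stands 0.8 kcal/mol away, within the allowance. This step is itself among the 106 steps counted.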